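`[H]/N=[C:1](/N)[CH2:7][CH:5](O)[NH2:4]`

Question: what does the step below do to the bonds of its one reactant, and how high is its barrier? As drawn, an imine nitrogen and an amino group sit on C1, and a hydroxyl group, a hydrogen and the amino nitrogen N4 sit on C5, in `[H]/N=[C:1](/N)[CH2:7][CH:5](O)[NH2:4]>>O[CH:5]=[CH2:7].N=[C:1](N)[NH2:4]`. A carbon-nitrogen bond forms, a carbon-carbon bond breaks, a carbon-nitrogen bond breaks and a carbon-carbon single bond becomes a double bond: this step and the other members of its class, steps that start from one molecule, taken from two public data sets and computed anew, share this pattern of bonds. For the class it counts which bonds change and which of them share an atom, nothing else in the molecule; no member has more than 10 non-hydrogen atoms. The reactant is one neutral open chain of three carbons, with the methylene carbon C7 between the substituted ends C1 and C5. The amino nitrogen N4 changes partner: C1-N4 forms and C5-N4 breaks. In the same step C7-C1 breaks, which cuts the chain in two, and C5-C7 rises to a double bond. At the saddle point the reacting atoms C1, C7, C5 and N4 form a ring of four atoms. One product is vinyl alcohol, `[CH2:7]=[CH:5]O`: its new double bond joins the methylene end C7 to C5, which now bears the hydroxyl group and a hydrogen. The other is guanidine, `N=[C:1](N)[NH2:4]`: its new bond is the one from C1 to N4, and C1 now bears three nitrogens and no carbon. Both barriers count from the minimum at the reactant end of the path, at B3LYP-D3(BJ)/def2-SVP in the gas phase, with geometries and harmonic frequencies of that level; in this class one molecule passes through the saddle point. No vibration is ever at rest; what all of them keep at absolute zero is the zero-point energy, and its change enters the barrier. -3.5 kcal/mol: that is the correction of this step, whose barrier is 86.8 kcal/mol in electronic energy and 83.3 kcal/mol with zero-point energy. 387 steps of the class are counted: their median correction is -2.6 kcal/mol, and four of five run from -3.4 kcal/mol to -1.6 kcal/mol; this step's correction lies under that range. With 2.6 kcal/mol taken off, the electronic barrier met the barrier with zero-point energy within 1.0 kcal/mol in at least four of five counted steps; the same serves for a further step of the class. The rule's answer for this step is 84.2 kcal/mol, the calculated barrier 83.3 kcal/mol; they part by 0.9 kcal/mol: inside the margin; the margin is the greater distance from the median to an end of the range, so a step past the end nearer the median may still fall inside it.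

How often such an estimate holds was counted on some computed cases of the class; for further cases it may hold less often.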